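I start with the drawing, `C[C:5]1=[CH:2][CH2:11][C:6](c2ccncc2)=[CH:7][CH2:8]1`. C11 carries H11 and sits next to C6, and C6 bears a pyridine ring. C8 carries H8 and sits next to C5, and C5 bears a methyl group. Each reacting carbon also has a ring neighbour with one hydrogen on it: C2 beside C11, C7 beside C8.

Now the whole step: `C[C:5]1=[CH:2][CH2:11][C:6](c2ccncc2)=[CH:7][CH2:8]1>>C[c:5]1[cH:2][cH:11][c:6](-c2ccncc2)[cH:7][cH:8]1.[H][H]`.

As drawn, from left to right, this step is a loss of dihydrogen from a cyclohexa-1,4-diene to an arene.

I read off the drawn changes. C11-H11 breaks. C8-H8 breaks. H11-H8 forms. The six-membered ring ends as an arene that keeps both of its groups.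

The saddle point and the minima on both sides were optimised at B3LYP-D3(BJ)/def2-SVP. Every other level here is a single point on those geometries. How high is the barrier at each level? What is the energy between the two ends of the path? How far does each level stand from the level of the geometries?

The level is B3LYP-D3(BJ)/def2-SVP in the gas phase and the energies are given in electronic energy, unless something else is named; a barrier is counted from the minimum at the reactant end of the path.

I begin with the barrier where the geometries were made. The calculation gives a barrier of 46.4 kcal/mol at B3LYP-D3(BJ)/def2-SVP in the gas phase, in electronic energy, above the minimum at the reactant end of the path.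

I take the other basis sets next. One single point yields a barrier of 51.3 kcal/mol at B3LYP/6-31G(d)//B3LYP-D3(BJ)/def2-SVP in the gas phase, in electronic energy, above the minimum at the reactant end of the path. Another yields a barrier of 46.8 kcal/mol at B3LYP-D3(BJ)/def2-TZVP//B3LYP-D3(BJ)/def2-SVP in the gas phase, in electronic energy, above the minimum at the reactant end of the path.

Now the other functionals. Here I find a barrier of 46.6 kcal/mol at PBE0-D3(BJ)/def2-SVP//B3LYP-D3(BJ)/def2-SVP in the gas phase, in electronic energy, above the minimum at the reactant end of the path. The last single point yields a barrier of 50.9 kcal/mol at M06-2X/6-311+G(d,p)//B3LYP-D3(BJ)/def2-SVP in the gas phase, in electronic energy, above the minimum at the reactant end of the path.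

What about the two ends of the path? The level of the geometries has a reaction energy of -1.5 kcal/mol at B3LYP-D3(BJ)/def2-SVP in the gas phase, in electronic energy, between the minima at the two ends of the path. Next comes a reaction energy of -2.0 kcal/mol at B3LYP/6-31G(d)//B3LYP-D3(BJ)/def2-SVP in the gas phase, in electronic energy, between the minima at the two ends of the path. I note a reaction energy of -3.5 kcal/mol at B3LYP-D3(BJ)/def2-TZVP//B3LYP-D3(BJ)/def2-SVP in the gas phase, in electronic energy, between the minima at the two ends of the path. The following entry is a reaction energy of 2.9 kcal/mol at PBE0-D3(BJ)/def2-SVP//B3LYP-D3(BJ)/def2-SVP in the gas phase, in electronic energy, between the minima at the two ends of the path. I close this count with a reaction energy of -0.2 kcal/mol at M06-2X/6-311+G(d,p)//B3LYP-D3(BJ)/def2-SVP in the gas phase, in electronic energy, between the minima at the two ends of the path.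

Now I go back to the barriers and take the gaps in the same order.

With B3LYP-D3(BJ)/def2-SVP as the reference, B3LYP/6-31G(d)//B3LYP-D3(BJ)/def2-SVP gives a barrier, counted from the minimum at the reactant end of the path, that is 4.9 kcal/mol higher, in electronic energy in the gas phase.

I move on to the next basis set.

With B3LYP-D3(BJ)/def2-SVP as the reference, B3LYP-D3(BJ)/def2-TZVP//B3LYP-D3(BJ)/def2-SVP moves the barrier, counted from the minimum at the reactant end of the path, by no more than 0.4 kcal/mol, which counts as about the same, in electronic energy in the gas phase.

Then I turn to the other functionals.

With B3LYP-D3(BJ)/def2-SVP as the reference, PBE0-D3(BJ)/def2-SVP//B3LYP-D3(BJ)/def2-SVP moves the barrier, counted from the minimum at the reactant end of the path, by no more than 0.2 kcal/mol, which counts as about the same, in electronic energy in the gas phase.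

One gap remains.

With B3LYP-D3(BJ)/def2-SVP as the reference, M06-2X/6-311+G(d,p)//B3LYP-D3(BJ)/def2-SVP gives a barrier, counted from the minimum at the reactant end of the path, that is 4.5 kcal/mol higher, in electronic energy in the gas phase.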